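`COC(=O)c1ccc([C@H:4]([CH3:7])[O:9][C:1](C)=[O:6])cc1`

The carbon C4 stands directly on a benzene ring and carries one hydrogen, the methyl carbon C7 and the oxygen O9; the same ring holds a methyl ester group para to C4, and O9 belongs to an acetate group: `COC(=O)c1ccc([C@H:4]([CH3:7])[O:9][C:1](C)=[O:6])cc1>>COC(=O)c1ccc([CH:4]=[CH2:7])cc1.C[C:1](=[O:9])[OH:6]`. The step drawn here, read from left to right, is an ester pyrolysis (syn elimination of an acid from a carboxylic or carbonic ester). The drawing has one reactant, two products and no other reagent. In the reactant, C4 is a stereocentre with four different groups on it. C7 bears three hydrogens, and H7 is the one of them that takes part. O9 is a singly bonded oxygen bridging C4 and the acetyl carbon C1. C1 carries a methyl group as well, and a double bond to O6. The methyl ester group stands on the ring at the far side from C4, and none of its bonds changes; the benzene ring and the methyl group on C1 also keep all their bonds. The atoms that do take part are H7, C7, C4, O9, C1 and O6, and at the saddle point these reacting atoms form a ring of six atoms. Two bonds break, H7-C7 and C4-O9, and one new bond forms, H7-O6. C7-C4 rises to a double bond, which makes a vinyl group on the ring, with one hydrogen on C4 and two on C7. O9-C1 rises to a double bond and C1-O6 drops to a single bond, which gives acetic acid, with O9 as its carbonyl oxygen and O6 bearing the former H7. The stereocentre at C4 is gone. The geometries come from B3LYP-D3(BJ)/def2-SVP; the barriers, electronic energies in the gas phase, count from the reactant at its lowest located minimum. At B3LYP-D3(BJ)/def2-SVP this step's barrier is 43.9 kcal/mol, at ωB97M-V/def2-TZVP 50.0 kcal/mol: a move by +6.1 kcal/mol. That move has a median of +4.1 kcal/mol in its class (48 steps computed alike) and runs from +3.5 kcal/mol to +5.9 kcal/mol in eight of ten: this step lies over the upper end of that span. What to allow for on a next step of this class computed alike: 1.8 kcal/mol around the barrier at B3LYP-D3(BJ)/def2-SVP with the class's median added, as in eight of ten or more of these steps. Tried on this step: 48.0 kcal/mol expected, 50.0 kcal/mol found at ωB97M-V/def2-TZVP: off by 2.0 kcal/mol, outside the allowance.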